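`FC(F)(F)[C:4]1=[C:8](C(F)(F)F)[C@:9]2(C3OCCO3)O[C@H:1]1[CH:6]=[CH:2]2`

The bonds that have to be made and broken, C9-C8, C1-C4, C9-C2, C6-C1, C4-C8 and C2-C6, all stand in one labelled reaction: `FC(F)(F)[C:4]1=[C:8](C(F)(F)F)[C@:9]2(C3OCCO3)O[C@H:1]1[CH:6]=[CH:2]2>>FC(F)(F)[C:4]#[C:8]C(F)(F)F.C1COC([c:9]2o[cH:1][cH:6][cH:2]2)O1`. As drawn, from left to right, this step is a retro-Diels-Alder loss of an alkyne from a 7-oxanorbornadiene to a furan. The left side holds one molecule and the right side two, and every atom of the left side stands on the right. The reactant is a bicycle: a six-membered carbon ring, C1, C4, C8, C9, C2 and C6 in that order, with one oxygen bridging C1 and C9. C4-C8 is one double bond of that ring, and each of its two carbons carries a trifluoromethyl group. C2-C6 is the other double bond, and each of its carbons carries one hydrogen. The two bridgeheads differ as drawn. C1 carries a hydrogen, and its other bonds run to C4, C6 and the bridging oxygen. C9 carries no hydrogen: it bears a dioxolane ring, attached through the carbon between that ring's two oxygens, and its other bonds run to C8, C2 and the bridging oxygen. Both bridgeheads are drawn as stereocentres, and neither product has one. Two bonds have to break, C9-C8 and C1-C4, one at each bridgehead. With C9-C8 and C1-C4 broken, C4 and C8 are bonded to each other and to their trifluoromethyl groups alone, and C4-C8 rises to a triple bond. In the remaining ring, C9-C2 rises to a double bond, C6-C1 rises to a double bond, and C2-C6 drops to a single bond. No bond forms between atoms that were apart in the reactant. What is new on the right is a five-membered furan ring of the bridging oxygen, C9, C2, C6 and C1, with the dioxolane on C9 and a hydrogen on each of the other three carbons, and a separate alkyne, hexafluorobutyne, with a trifluoromethyl group at each end. Both barriers count from the reactant at its lowest located minimum, at B3LYP-D3(BJ)/def2-SVP, with geometries and harmonic frequencies of that level, as an ideal gas at 298.15 K and 1 atm; in this class one molecule passes through the saddle point. From electronic to Gibbs free energy a barrier adds three changes: zero-point energy, thermal enthalpy, and entropy times minus the temperature. In electronic energy 34.3 kcal/mol, in free energy 30.9 kcal/mol: this reaction's correction comes to -3.4 kcal/mol. By itself the entropy term is -1.7 kcal/mol: on one molecule's way to the saddle point, translation and nearly all rotation stay as they were. 196 reactions of the class are counted: their median correction is -3.8 kcal/mol, and four of five run from -4.4 kcal/mol to -3.0 kcal/mol; here it lies inside that range. Taking 3.8 kcal/mol off the electronic barrier of each of these reactions gave the one in free energy to within 0.8 kcal/mol in at least four cases in five: the margin to keep. What the median correction gives here, 30.5 kcal/mol, misses the computed 30.9 kcal/mol by 0.4 kcal/mol: inside the margin.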